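On the left of `C[C:8](=[CH2:2])[NH2:9].C/[N:4]=[CH:3]\C>>[H]/[N:9]=[C:8](\C)[CH2:2][N:4](C)[CH2:3]C`, C8 carries a methyl group, the nitrogen N9 and a double bond to the methylene end C2. N9 bears two hydrogens, and H9 is one of them. In the second molecule, C3 carries a methyl group and one hydrogen and stands in a double bond to N4, which bears a methyl group of its own. On the right, the former H9 sits on C3, N4 is joined to C2, and N9 keeps one hydrogen in a double bond to C8. N4 now carries three carbon groups: its methyl group, the ethyl group built on C3, and the methylene C2.

Reading the two sides against each other gives the list of changes. C3-H9 forms, N4-C2 forms and N9-H9 breaks. C8-N9 rises to a double bond, C8-C2 drops to a single bond and C3-N4 drops to a single bond. In the transition state, the reacting atoms C2, C8, N9, H9, C3 and N4 form a ring of six atoms. What is open is where that transition state lies on the path, what the changing bonds look like there, and how high the barrier is.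

Unless something else is named, an energy here is an electronic energy at B3LYP-D3(BJ)/def2-SVP in the gas phase, and a barrier is counted from the complex of the two partners. The bond orders are of Wiberg's kind, in the IAO basis. The path has a single stage. The atoms to look at are N4 and C2, and H9 between N9 and C3. At 25% of the stretch of the path in which the bonds change the electronic energy at B3LYP-D3(BJ)/def2-SVP in the gas phase is 33.9 kcal/mol above the complex of the two partners, with C3-H9 at 1.74 Å (bond order 0.10), N4-C2 at 2.14 Å (0.21), N9-H9 at 1.05 Å (0.81).

Where does the transition state lie? The transition state comes at 45% of the stretch of the path in which the bonds change, and judged by how far the bond changes have come, the transition state is central. What do C3-H9, N4-C2 and N9-H9 look like at that point? At 45% of the stretch of the path in which the bonds change the electronic energy at B3LYP-D3(BJ)/def2-SVP in the gas phase is 44.4 kcal/mol above the complex of the two partners, with C3-H9 at 1.39 Å (bond order 0.42), N4-C2 at 2.00 Å (0.51), N9-H9 at 1.26 Å (0.49). How high is this transition state? The calculation gives a 44.4 kcal/mol barrier in electronic energy above the complex of the two partners at B3LYP-D3(BJ)/def2-SVP in the gas phase. Right beside this comes a 51.4 kcal/mol barrier in electronic energy above the complex of the two partners at ωB97M-V/def2-TZVP//B3LYP-D3(BJ)/def2-SVP in the gas phase.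

Then the eye returns to H9, between N9 and C3, and to N4 and C2. At 74% of the stretch of the path in which the bonds change the electronic energy at B3LYP-D3(BJ)/def2-SVP in the gas phase is 24.2 kcal/mol above the complex of the two partners, with C3-H9 at 1.09 Å (bond order 0.83), N4-C2 at 1.78 Å (0.85), N9-H9 at 1.67 Å (0.11). The point at 74% of that stretch is not the path's end: its energy stands 35.7 kcal/mol above the minimum at the product end of the path. The calculation finds a reaction energy in electronic energy between the minima at the two ends of the path at B3LYP-D3(BJ)/def2-SVP in the gas phase that comes to -11.5 kcal/mol.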